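Question: which bonds change in the step `C[Si](C)(C)O[C:3]([CH2:7][SiH:2](C)C)=[O:6]>>C[Si](C)(C)O[C:3](=[CH2:7])[O:6][SiH:2](C)C`, and what margin belongs to a further step of its class?

On the left, C7 is a methylene group standing between Si2 and the carbonyl carbon C3; Si2 carries two methyl groups and one hydrogen, and C3 carries O6 as its carbonyl oxygen and a second oxygen that bears a trimethylsilyl group. As drawn, from left to right, this step is a 1,3-shift of a silyl group from carbon to oxygen.

The left-hand molecule is a trimethylsilyl ester whose acid part is an acetic acid with a dimethylsilyl group on its alpha carbon C7. The right-hand molecule is a silyl ketene acetal: C7 is a methylene end, and both oxygens on C3 carry silicon, O6 with the dimethylsilyl group and the other oxygen with the trimethylsilyl group. The new bond on the product side is Si2-O6. The bond that is gone is Si2-C7. C7-C3 rises to a double bond, and C3-O6 drops to a single bond. Si2 is bonded to three carbons and a hydrogen on the left, and to two carbons, a hydrogen and O6 on the right.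

The comparison is of electronic energies in the gas phase; only the level of the energy changes: the geometries are those of B3LYP-D3(BJ)/def2-SVP; reaction energies are differences between the reactant and the product, each at its lowest located minimum. The reaction energy of this step is 1.3 kcal/mol at M06-2X/def2-TZVP, 4.3 kcal/mol at ωB97M-V/def2-TZVP: a shift of +3.0 kcal/mol. Over 203 counted steps of this class, shifts run from +2.5 kcal/mol to +3.4 kcal/mol in eight cases of ten, with a median of +2.9 kcal/mol; among those counted, this step lies inside that span. For a further step in this class, the reaction energy at ωB97M-V/def2-TZVP is estimated as the one at M06-2X/def2-TZVP plus 2.9 kcal/mol, allowing 0.5 kcal/mol, as far as that span reaches from the median; the margin tells how well the one level can stand in for the other in this class, not how accurate either is. For this step the rule yields 1.3 kcal/mol plus 2.9 kcal/mol, that is 4.2 kcal/mol, against 4.3 kcal/mol at ωB97M-V/def2-TZVP, a gap of 0.1 kcal/mol, inside the margin.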